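`[CH3:8][OH:3].C/[N:6]=[CH:4]/c1cccc(OC(F)(F)F)c1`

H8-C4 forms, H3-N6 forms, H8-C8 breaks and O3-H3 breaks in the reaction as drawn: `[CH3:8][OH:3].C/[N:6]=[CH:4]/c1cccc(OC(F)(F)F)c1>>[CH2:8]=[O:3].C[NH:6][CH2:4]c1cccc(OC(F)(F)F)c1`. The step drawn here, read from left to right, is an uncatalysed transfer of two hydrogens from an alcohol to an imine.

What are the molecules? On the left stand methanol, `CO`, and an imine, `C/N=C/c1cccc(OC(F)(F)F)c1`. On the right stand formaldehyde, `C=O`, and a secondary amine, `CNCc1cccc(OC(F)(F)F)c1`.

Which bonds form? Two do. H8-C4 forms between a hydrogen that starts on the methanol carbon and the imine carbon C4. H3-N6 forms between the hydroxyl hydrogen of methanol and the imine nitrogen N6.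

Which bonds break? Two do, both in methanol. H8-C8 breaks at the carbon, and O3-H3 breaks at the oxygen. Methanol therefore gives up one hydrogen from each of its two heavy atoms, and the imine takes one on each of its two doubly bonded atoms.

What becomes of the bonds between the heavy atoms? C8-O3 rises to a double bond, which is the carbonyl group of formaldehyde. C4-N6 drops to a single bond, which is the amine linkage of the product. Neither of these two bonds is lost. All of this belongs to the same step. The drawn reaction makes no new bond between a heavy atom of methanol and a heavy atom of the imine: H8 and H3 are the only atoms that cross from one molecule to the other.

What does each reacting atom carry? C8 bears two further hydrogens, and these stay on it as the methylene end of formaldehyde. O3 bears nothing beyond C8 and H3. N6 carries a methyl group, which it keeps in the amine. C4 carries one hydrogen of its own and a benzene ring, bonded to it directly. In the amine, C4 bears that hydrogen, the former H8 and the ring.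

What else does the ring carry? It has one substituent, a trifluoromethoxy group, meta to the carbon that bears the imine group.

Counted from the complex of the two partners, the energies are electronic, at B3LYP-D3(BJ)/def2-SVP in the gas phase; how far a bond has come is measured by the share made of its change in Wiberg bond order from end to end of the path. The step has a barrier of 35.1 kcal/mol and a reaction energy of +6.5 kcal/mol. At the saddle point H8-C4 measures 1.52 Å (bond order 0.34), H3-N6 measures 1.10 Å (bond order 0.67), H8-C8 measures 1.29 Å (bond order 0.57) and O3-H3 measures 1.46 Å (bond order 0.22).

There the four forming and breaking bonds have come 56% of their way on the mean; in its class, 38 steps computed alike, the median is 52% and eight of ten lie between 49% and 56%: this step lies at the upper edge of that span, within a point of its end. Cut in two at their median reaction energy, +2.2 kcal/mol, these steps part so: the less uphill half has its saddle points at a median of 50%, the other half at 53%: in this class the bonds have come less far at the saddle points of the less uphill steps; this step is of the more uphill half. Beside two other classes computed alike, from the most downhill on, each with its median reaction energy and the median of how far the bonds have come at its saddle points: a 1,3-dipolar cycloaddition of a nitrile oxide to an alkene, 1,474 steps: -34.6 kcal/mol, 26%; a 1,3-dipolar cycloaddition of a nitrone to an imine, 39 steps: -12.6 kcal/mol, 44%; this step's class, 38 steps: +2.2 kcal/mol, 52%. Eight of ten or more of the steps of this step's class keep within 4 points of its median; allow for as much on a next step of the class; less far the less uphill that next step is. At the more reliable ωB97M-V/def2-TZVP the median reaction energy for the 1,3-dipolar cycloaddition of a nitrile oxide to an alkene would be about -45 kcal/mol in place of -34.6 kcal/mol.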